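`Clc1ccc([N:8]=[N+:1]=[N-:9])cc1.O=C1OC[CH:7]=[CH:3]1`

We have two new bonds to form, N8-C3 and N9-C7, in the reaction as drawn: `Clc1ccc([N:8]=[N+:1]=[N-:9])cc1.O=C1OC[CH:7]=[CH:3]1>>O=C1OC[C@H:7]2[N:9]=[N:1][N:8](c3ccc(Cl)cc3)[C@@H:3]12`. N8 is the azide nitrogen that carries the chlorinated benzene ring, and N9 is the terminal nitrogen. On the other partner, C3 and C7 are the two alkene carbons of the five-membered lactone; C3 is bonded to the carbonyl carbon and C7 to the methylene carbon. C3-C7 drops to a single bond, and N8-N1 drops to a single bond as well. Drawing both new bonds closes a ring of five atoms through N8, N1, N9, C7 and C3. As drawn, from left to right, this step is a 1,3-dipolar cycloaddition of an azide to an alkene.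

At the saddle point the reacting atoms form a ring of five atoms. We locate that saddle point and the minima on both sides by optimisation at B3LYP-D3(BJ)/def2-SVP, and every other level we bring in is a single point on those structures. Two questions stay open on the board. How high does this saddle point lie at each level we try? And how far does each level stand from the one that produced the structures?

We fix our bookkeeping next. Unless something else is named, barriers are counted from the separated molecules and given in electronic energy, in the gas phase, at B3LYP-D3(BJ)/def2-SVP. The calculation puts the saddle point at a barrier of 12.2 kcal/mol at B3LYP-D3(BJ)/def2-SVP in the gas phase, in electronic energy, above the separated molecules. For the whole step, from the two reactants to `O=C1OC[C@H]2N=NN(c3ccc(Cl)cc3)[C@@H]12`, we find a reaction energy of -24.0 kcal/mol at B3LYP-D3(BJ)/def2-SVP in the gas phase, in electronic energy, between the separate, relaxed molecules of the two sides.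

Next on the board is PBE0-D3(BJ)/def2-SVP, whose name carries the same basis set. This single point yields a barrier of 11.8 kcal/mol at PBE0-D3(BJ)/def2-SVP//B3LYP-D3(BJ)/def2-SVP in the gas phase, in electronic energy, above the separated molecules. Its value for the whole step is a reaction energy of -31.1 kcal/mol at PBE0-D3(BJ)/def2-SVP//B3LYP-D3(BJ)/def2-SVP in the gas phase, in electronic energy, between the separate, relaxed molecules of the two sides. Set against B3LYP-D3(BJ)/def2-SVP, PBE0-D3(BJ)/def2-SVP//B3LYP-D3(BJ)/def2-SVP moves the barrier, counted from the separated molecules, by 0.4 kcal/mol: the two values count as about the same; both barriers are in electronic energy in the gas phase.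

We write ωB97X-D/def2-SVP beneath it, again with that basis set in its name. Here the calculation arrives at a barrier of 16.3 kcal/mol at ωB97X-D/def2-SVP//B3LYP-D3(BJ)/def2-SVP in the gas phase, in electronic energy, above the separated molecules. The whole step comes to a reaction energy of -30.4 kcal/mol at ωB97X-D/def2-SVP//B3LYP-D3(BJ)/def2-SVP in the gas phase, in electronic energy, between the separate, relaxed molecules of the two sides. Set against B3LYP-D3(BJ)/def2-SVP, ωB97X-D/def2-SVP//B3LYP-D3(BJ)/def2-SVP raises the barrier, counted from the separated molecules, by 4.1 kcal/mol; both barriers are in electronic energy in the gas phase.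

Then we write M06-2X/6-31G(d), the one level on our board with another basis set in its name. The saddle point now carries a barrier of 16.0 kcal/mol at M06-2X/6-31G(d)//B3LYP-D3(BJ)/def2-SVP in the gas phase, in electronic energy, above the separated molecules. For the whole step we have a reaction energy of -30.0 kcal/mol at M06-2X/6-31G(d)//B3LYP-D3(BJ)/def2-SVP in the gas phase, in electronic energy, between the separate, relaxed molecules of the two sides. Set against B3LYP-D3(BJ)/def2-SVP, M06-2X/6-31G(d)//B3LYP-D3(BJ)/def2-SVP raises the barrier, counted from the separated molecules, by 3.8 kcal/mol; both barriers are in electronic energy in the gas phase. Outside that comparison, ωB97M-V/def2-TZVP, which benchmarks usually find more accurate, gives this step a barrier of 19.4 kcal/mol and a reaction energy of -25.6 kcal/mol on the same geometries.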